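A forecaster working from the drawing alone had the structures and the list of bonds that change, and no number of any kind: no energy, no distance, no bond order. The reaction as drawn is `CC(=O)[C:4]1=[CH:10][CH2:7][CH:11]=[C:2](C)[CH2:5]1>>CC(=O)[c:4]1[cH:10][cH:7][cH:11][c:2](C)[cH:5]1.[H][H]`. The step drawn here, read from left to right, is a loss of dihydrogen from a cyclohexa-1,4-diene to an arene. The six-membered ring holds two saturated carbons, C5 and C7, and each carries one of the hydrogens that leave: H5 on C5 and H7 on C7. H7-H5 forms, while H7-C7 and C5-H5 break. The acetyl group sits on C4 and the methyl group on C2, and C5 lies between these two substituted carbons. C7 lies between C10 and C11, which bear only hydrogen.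

The forecaster reasoned that the barrier would be set mainly by the cost of stretching two strong carbon-hydrogen bonds at once. It expected the new ring system to be only partly developed at the transition state. It also expected the new hydrogen-hydrogen bond to be still incomplete there. The forecaster thought entropy would change little on the way to a tight cyclic transition state, and the free energy barrier should stay close to the electronic one. The substituents were expected to introduce a small asymmetry. The forecaster argued that the forming ring system could delocalize toward the carbonyl as C5-H5 lengthened. That should leave C5-H5 slightly more extended at the transition state than H7-C7. The forecaster pictured a central transition state, with both carbon-hydrogen bonds clearly stretched and the ring partway to its final form.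

The calculated transition state has a single imaginary frequency of 1425i cm-1. On the C7 side of the ring, the optimised structures give an H7-C7 distance of 1.11 Å at the reactant end of the path and an H7-C7 distance of 1.52 Å at the transition state. The forecast of 1.44 Å for H7-C7 was 0.08 Å too short, which counts as a hit. Across the ring, the corresponding pair is a C5-H5 distance of 1.11 Å at the reactant end of the path and a C5-H5 distance of 1.50 Å at the transition state. The forecast of 1.47 Å for C5-H5 was 0.03 Å too short, which counts as a hit. Between the two departing hydrogens stands an H7-H5 distance of 1.02 Å, and the finished molecule has an H7-H5 distance of 0.76 Å at the product end of the path.

How far have the bonds come? Bond orders are Wiberg bond orders in the IAO basis and charges are IAO charges, at B3LYP-D3(BJ)/def2-SVP. The two ring bonds drawn double in the reactant appear as C10-C4 with a bond order of 1.61 at the transition state and C2-C11 with a bond order of 1.66. Around C7 the ring shows C7-C10 with a bond order of 1.21 and C7-C11 with a bond order of 1.19, and around C5 it shows C4-C5 with a bond order of 1.16 and C5-C2 with a bond order of 1.17. The three bonds to the departing hydrogens appear as H7-H5 with a bond order of 0.43, H7-C7 with a bond order of 0.44 and C5-H5 with a bond order of 0.46. For the charges on the two hydrogens, the path begins with a charge of 0.14 e on H7 at the reactant end of the path and a charge of 0.14 e on H5, and the transition state has a charge of 0.04 e on H7 at the transition state and a charge of 0.03 e on H5. H7-C7 has covered 52% of the way to its product bond order, and C5-H5 has covered 50% of the way to its product bond order. The three forming and breaking bonds have made 49% of their change in bond order on average. The blind forecast that the transition state would be central holds: the saddle point is central. Along the path the bonds change in one stage.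

The energy of the step is the remaining question. Barriers are counted from the minimum at the reactant end of the path; unless something else is named they are given in free energy (harmonic, 1 atm), in the gas phase, at PBE0-D3(BJ)/def2-SVP//B3LYP-D3(BJ)/def2-SVP. For the overall step the calculation gives a reaction energy of -5.0 kcal/mol in free energy (harmonic, 1 atm) between the minima at the two ends of the path at PBE0-D3(BJ)/def2-SVP//B3LYP-D3(BJ)/def2-SVP in the gas phase. The climb to the transition state comes out as a barrier of 42.6 kcal/mol in free energy (harmonic, 1 atm) above the minimum at the reactant end of the path at PBE0-D3(BJ)/def2-SVP//B3LYP-D3(BJ)/def2-SVP in the gas phase. The blind forecast of 42.0 kcal/mol for the barrier in free energy (harmonic, 1 atm) above the minimum at the reactant end of the path at PBE0-D3(BJ)/def2-SVP//B3LYP-D3(BJ)/def2-SVP in the gas phase was 0.6 kcal/mol too low, which counts as a hit.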